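Bonds to make and break in `C[C:8]1=[C:5](C(F)(F)F)[CH2:1][O:3][C:4](=O)[CH2:2]1>>C[C:8]([C:5](C(F)(F)F)=[CH2:1])=[CH2:2].O=[C:4]=[O:3]`: C2-C4 and C1-O3 break, and one molecule comes apart into two. Note for later, the reactant is a six-membered cyclic ester with one oxygen in the ring and one carbon-carbon double bond in the ring. Reading the drawing from the ester carbon: C4 carries the carbonyl oxygen and is joined to the ring oxygen O3 and to C2. O3 links on to C1. C1 and C2 are plain methylene carbons, with C1 attached to C5 and C2 attached to C8. The ring double bond joins C8 and C5. Substituents next to the reacting atoms: C5 bears the trifluoromethyl group and C8 bears a methyl group. Now what is new in the products. C8-C5 drops to a single bond, while C2-C8 and C5-C1 each rise to a double bond, which gives an open-chain diene with methylene ends at C1 and C2. O3-C4 rises to a double bond, and C4, now bearing just its two oxygens, leaves as carbon dioxide. No ring remains.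

Of this reaction's class 45 reactions are computed by us and summarised on a card (the numbers of one class's reactions, counted together); each is, as drawn, a retro-hetero-Diels-Alder loss of carbon dioxide from a 3,6-dihydro-2-pyranone to a diene; without exception they start from a 3,6-dihydro-2-pyranone with groups at positions 4 and 5, neither of them an aryl or hetaryl group; in all they have 9 to 12 non-hydrogen atoms. At ωB97M-V/def2-TZVP//B3LYP-D3(BJ)/def2-SVP in the gas phase, all energies are electronic; a barrier counts from the minimum at the reactant end of the path. Eight of ten barriers of the card lie between 36.4 kcal/mol and 50.5 kcal/mol; the median is 45.3 kcal/mol. The card checks itself: one member is left out and estimated by the median of the rest, and so each in turn; the mean miss is 3.3 kcal/mol, and 58% of the members are met within two kcal/mol. Without this reaction in the count the card's median, its estimate, is 45.4 kcal/mol. This reaction's own calculation finds a barrier of 44.2 kcal/mol. Held against the range that eight in ten of the card's barriers fill, this barrier lies inside it. 1.2 kcal/mol too high: so the estimate came out, a miss smaller than the card's mean error of 3.3 kcal/mol. At the saddle point, the card has C2-C4 between 1.69 Å and 1.80 Å in eight of ten reactions and estimates 1.75 Å; calculated: 1.80 Å; the card has C1-O3 between 2.14 Å and 2.22 Å in eight of ten reactions and estimates 2.19 Å; calculated: 2.14 Å.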